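`Cl[C:5]1=[CH:2]C[CH:3]=[CH:8]1.N#C[CH:6]=[CH2:4]`

Two carbon-carbon bonds have to be made, C2-C6 and C3-C4, and none has to be broken outright. The labels are those of `Cl[C:5]1=[CH:2]C[CH:3]=[CH:8]1.N#C[CH:6]=[CH2:4]>>N#C[C@@H:6]1[C@H:2]2C[C@H:3]([CH:8]=[C:5]2Cl)[CH2:4]1`. In `Cl[C:5]1=[CH:2]C[CH:3]=[CH:8]1` a five-membered ring holds two double bonds, C2-C5 and C8-C3, joined through the single bond C5-C8, and the chlorine atom stands on C5. In `N#C[CH:6]=[CH2:4]` the cyano group stands on C6, and C4 is the methylene end. On the way to `N#C[C@@H:6]1[C@H:2]2C[C@H:3]([CH:8]=[C:5]2Cl)[CH2:4]1`, C2-C5 drops to a single bond, C8-C3 drops to a single bond, and C6-C4 drops to a single bond, while C5-C8 rises to a double bond. The chlorine atom thus ends on the one remaining carbon-carbon double bond of a bicyclic product, and the carbon that bears the cyano group becomes the neighbour of C2.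

At the saddle point the reacting atoms form a ring of six atoms, and the approach is endo. This saddle point and the minima on both sides were optimised at B3LYP-D3(BJ)/def2-SVP in the gas phase; each of the four other levels considered was then applied as a single point to those same structures. What remains open is a matter of numbers. How high is the barrier at the level of the geometries? What does the change to each other level do to it, in which direction and by how much?

A convention is needed at this point: what follows is electronic energy at B3LYP-D3(BJ)/def2-SVP in the gas phase wherever nothing else is named, with each barrier counted from the separated molecules.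

The shifts are taken one level after another. As a start, going from B3LYP-D3(BJ)/def2-SVP to M06-2X/6-31G(d)//B3LYP-D3(BJ)/def2-SVP, in electronic energy in the gas phase, raises the barrier, counted from the separated molecules, by 2.1 kcal/mol. Next, going from B3LYP-D3(BJ)/def2-SVP to PBE0-D3(BJ)/def2-SVP//B3LYP-D3(BJ)/def2-SVP, in electronic energy in the gas phase, lowers the barrier, counted from the separated molecules, by 2.5 kcal/mol. For the third level, going from B3LYP-D3(BJ)/def2-SVP to ωB97M-V/def2-TZVP//B3LYP-D3(BJ)/def2-SVP, in electronic energy in the gas phase, raises the barrier, counted from the separated molecules, by 5.7 kcal/mol. Finally, going from B3LYP-D3(BJ)/def2-SVP to ωB97X-D/6-311+G(d,p)//B3LYP-D3(BJ)/def2-SVP, in electronic energy in the gas phase, raises the barrier, counted from the separated molecules, by 5.9 kcal/mol.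

The barriers themselves can now be set side by side in the same sequence: with the saddle point and the minima on both sides kept as optimised at B3LYP-D3(BJ)/def2-SVP, the barrier in electronic energy above the separated molecules in the gas phase comes to 10.0 kcal/mol at B3LYP-D3(BJ)/def2-SVP, 12.0 kcal/mol at M06-2X/6-31G(d), 7.4 kcal/mol at PBE0-D3(BJ)/def2-SVP, 15.7 kcal/mol at ωB97M-V/def2-TZVP and 15.9 kcal/mol at ωB97X-D/6-311+G(d,p).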